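Groups at the reacting atoms, read straight off the drawing: `CC[N:3]1[C:5](=[O:8])[C:2](=[O:7])[CH:6]=[C:4]1c1ccccc1>>CC/[N:3]=[C:4](\c1ccccc1)[CH:6]=[C:2]=[O:7].[C-:5]#[O+:8]`. N3 carries an ethyl group. C4 carries a phenyl group and is the ring neighbour of N3 on one side. C6 carries one hydrogen and no other substituent. C5 and C2 are both carbonyl carbons, with O8 on C5 and O7 on C2, and they are bonded to each other, so the two carbonyl groups stand side by side. C5 is also bonded to N3, and C2 is also bonded to C6.

The step drawn here, read from left to right, is a loss of carbon monoxide from a pyrrole-2,3-dione to an imidoylketene.

Besides the phenyl group, the reactant `CC[N:3]1[C:5](=[O:8])[C:2](=[O:7])[CH:6]=[C:4]1c1ccccc1` holds a single ring, and that ring has five atoms. Going round it from the nitrogen: N3, C5, C2, C6, C4, and back to N3. The ring bonds are all drawn single except C6-C4, which is drawn double.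

Two bonds break, N3-C5 and C5-C2, and both of them are bonds to C5. No new bond joins atoms that were unbonded in the reactant. C5 leaves with O8 as carbon monoxide, `[C-:5]#[O+:8]`, drawn with a formal minus on carbon and a formal plus on oxygen. C5-O8 is drawn double on the left and triple on the right. Of the two carbonyl groups, then, the one at C5 goes off as carbon monoxide and the one at C2 stays on the chain.

The other product is an open chain, `CC/[N:3]=[C:4](/[CH:6]=[C:2]=[O:7])c1ccccc1`. Reading along it: the ethyl group on N3, a double bond from N3 to C4, the phenyl group on C4, a single bond from C4 to C6, the hydrogen on C6, a double bond from C6 to C2, and a double bond from C2 to O7. N3-C4 rises to a double bond. C6-C4 drops to a single bond. C2-C6 rises to a double bond. C2 ends up with two double bonds, one to C6 and one to O7, and that is the ketene end of the chain. N3 ends up with two neighbours, the ethyl carbon and C4, and that is the imine end.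

No hydrogen changes its place: the one on C6 stays on C6. The ethyl and phenyl groups stay on N3 and C4. One molecule stands on the left, two on the right.

Energies are electronic, at B3LYP-D3(BJ)/def2-SVP in the gas phase, counted from the minimum at the reactant end of the path; how far a bond has come means the share made of its change in Wiberg bond order between the path's two ends. This step's barrier is 45.5 kcal/mol and its reaction energy +38.2 kcal/mol. The saddle point in numbers: N3-C5 2.09 Å (bond order 0.33) and C5-C2 2.29 Å (bond order 0.23). The 227 steps of its class, computed alike, have a median of 74% for how far the two breaking bonds have come at the saddle point, and eight of ten lie between 71% and 77%; here it is 73% on the mean: this step lies inside that span. Halved at the median of their reaction energies, +38.0 kcal/mol, these steps show a median of 73% at the saddle points of the less uphill half and of 76% in the other half: in this class the bonds have come less far at the saddle points of the less uphill steps; this step is of the more uphill half. Three classes, computed alike and ordered by their median reaction energies, each with that median and, behind it, the median of how far the bonds have come at its saddle points: a ring closure of an N-imidoyl nitrile imine to a 4H-1,2,4-triazole, 39 steps: -50.8 kcal/mol, 11%; a 1,3-dipolar cycloaddition of a nitrone to an imine, 72 steps: -11.8 kcal/mol, 44%; this step's class, 227 steps: +38.0 kcal/mol, 74%. Within 3 points of the median of this step's class: there lie eight of ten or more of its steps, and so much a next step of the class has to allow for; less far the less uphill that next step is. On the same geometries the more reliable ωB97M-V/def2-TZVP gives this step a reaction energy of +29.3 kcal/mol. At ωB97M-V/def2-TZVP the median reaction energy for this step's class would be about +29 kcal/mol in place of +38.0 kcal/mol. At ωB97M-V/def2-TZVP the median reaction energy for the ring closure of an N-imidoyl nitrile imine to a 4H-1,2,4-triazole would be about -59 kcal/mol in place of -50.8 kcal/mol.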